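How far along its path does the saddle point of this step lie, and how does that position stand among the steps of its class?

At the reactant end of the path, before any bond has started to change, stand the two partners. The reaction as drawn is `[N-:3]=[N+:4]=[O:7].CC(=O)O[C:8]1=[CH:1]CCCC1>>CC(=O)O[C@:8]12CCCC[C@H:1]1[N:3]=[N:4][O:7]2`. The step drawn here, read from left to right, is a 1,3-dipolar cycloaddition of nitrous oxide to an alkene.

The nitrous oxide is a chain of three atoms, N3, N4 and O7, drawn with a double bond N3-N4 and a double bond N4-O7, with a formal negative charge on N3 and a formal positive charge on N4. The chain ends N3 and O7 carry no further atom. The alkene is a six-membered carbon ring with one double bond, C8-C1, and four methylene groups. C8 bears an acetate group, joined through its single-bonded oxygen, and a ring methylene. C1 bears one hydrogen and a ring methylene.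

Two bonds form in this step. O7-C8 is the new bond from the oxygen end of the chain to the carbon with the acetate group. N3-C1 is the new bond from the nitrogen end of the chain to the carbon with the hydrogen. O7-N4 drops to a single bond, and C8-C1 drops to a single bond. N3-N4 is drawn as a double bond on both sides of the arrow, and the formal charges on N3 and N4 are gone from the product. The chain stays whole, and C8 and C1 stay bonded.

In the product the chain spans C8 and C1, so a new ring closes on the carbon ring, and the two rings share C8-C1. C8 now carries two oxygens, the acetate oxygen and O7, beside C1 and a ring methylene, and it has no hydrogen. C1 carries N3, its hydrogen, C8 and a ring methylene. The product is drawn with a defined configuration at C8 and at C1. At the saddle point the reacting atoms O7, N4, N3, C1 and C8 form a ring of five atoms.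

A bond's progress is the share made of its change in Wiberg bond order from end to end of the path; the energies, electronic, in the gas phase, at B3LYP-D3(BJ)/def2-SVP, count from the complex of the two partners. This step's barrier is 30.5 kcal/mol and its reaction energy -2.8 kcal/mol. The saddle point in numbers: O7-C8 2.11 Å (bond order 0.29) and N3-C1 1.98 Å (bond order 0.46). The 71 steps of its class, computed alike, have a median of 42% for how far the two forming bonds have come at the saddle point, and eight of ten lie between 39% and 46%; here it is 39% on the mean: this step lies at the lower edge of that span, within a point of its end. Up to a reaction energy of +0.9 kcal/mol, their median, these steps make up the half with the lower reaction energies, with saddle points at a median of 40%; the other half at 44%: in this class the bonds have come less far at the saddle points of the steps with the lower reaction energies; this step is of the half with the lower reaction energies. Three classes computed alike, in the order of their median reaction energies, each with that median and with the median of how far the bonds have come at its saddle points: 166 steps of the kind an intramolecular Diels-Alder reaction: -36.3 kcal/mol, 35%; 2,117 steps of the kind a Claisen-type [3,3]-sigmatropic rearrangement of an allyl vinyl or allyl aryl ether, sulfide or amine: -16.3 kcal/mol, 44%; this step's own class, 71 steps: +0.9 kcal/mol, 42%. Eight of ten or more of the steps of this step's class keep within 4 points of its median; allow for as much on a next step of the class; less far the lower that next step's reaction energy. For steps of this kind the more reliable ωB97M-V/def2-TZVP puts the reaction energy about 6 kcal/mol lower than B3LYP-D3(BJ)/def2-SVP does, which would make it about -9 kcal/mol for this step. At ωB97M-V/def2-TZVP the median reaction energy for this step's class would be about -5 kcal/mol in place of +0.9 kcal/mol, so over half of the steps counted for it are downhill, not uphill.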